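`C[B:7](C)[C@H:5]1[CH:2]=[CH:1][CH:3]=[C:9]1c1ccc(Br)cc1`

Two groups sit at or next to the reacting atoms of this substituted cyclopentadiene: a dimethylboryl group on C5 and a para-bromophenyl group on its ring neighbour C9, as drawn in `C[B:7](C)[C@H:5]1[CH:2]=[CH:1][CH:3]=[C:9]1c1ccc(Br)cc1>>C[B:7](C)[C@@H:2]1[CH:5]=[C:9](c2ccc(Br)cc2)[CH:3]=[CH:1]1`. The step drawn here, read from left to right, is a [1,5]-sigmatropic shift of a boryl group around a cyclopentadiene ring. The five-membered carbon ring of the reactant runs C5, C2, C1, C3, C9 and back to C5. C5 is its one saturated carbon, and it bears a hydrogen and the boron atom B7. B7 carries the two methyl groups and has no further substituent. C2, the other ring neighbour of C5, bears a hydrogen and is joined to C1 by a double bond. C9 bears the aryl group in place of a hydrogen and is joined to C3 by a double bond. C1 and C3 bear one hydrogen each and are linked by a single bond, and the bromine stands para to the ring attachment on the aryl ring. Six bonds change in the step as drawn. B7-C2 forms and B7-C5 breaks, so the boron atom passes from C5 to a carbon directly bonded to it. In the ring, C5-C9 rises to a double bond and C1-C3 rises to a double bond. C2-C1 drops to a single bond and C3-C9 drops to a single bond. The aryl ring and the two methyl groups stay as they are drawn. The product is again a cyclopentadiene, with the new boron-carbon bond at C2 and the new double bonds C5-C9 and C1-C3. C2 is now the saturated ring carbon, bearing its hydrogen and the dimethylboryl group, and C5, with its one hydrogen, stands between C2 and the aryl-bearing C9. Both barriers count from the reactant at its lowest located minimum, at B3LYP-D3(BJ)/def2-SVP, with geometries and harmonic frequencies of that level, as an ideal gas at 298.15 K and 1 atm; in this class one molecule passes through the saddle point. The Gibbs free energy of activation is the electronic barrier plus the changes in zero-point energy and thermal enthalpy, plus the entropy term, which is minus the temperature times the change in entropy. The barrier goes from 4.8 kcal/mol in electronic energy to 5.7 kcal/mol in free energy: by +0.9 kcal/mol. The entropy term alone comes to +1.6 kcal/mol: a single molecule keeps its translation and nearly all its rotation on the way to the saddle point. 46 reactions of the class are counted: their median correction is +0.8 kcal/mol, and four of five run from +0.3 kcal/mol to +1.2 kcal/mol; here it lies inside that range. For a further reaction of the class: its electronic barrier plus 0.8 kcal/mol, margin 0.5 kcal/mol: enough in at least four of five counted reactions. For this reaction the sum is 5.6 kcal/mol, the computed barrier 5.7 kcal/mol: a gap of 0.1 kcal/mol, inside the margin.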